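The reactant end of the path holds two molecules, each with its bonds as drawn: `CC[C:2]#[N+:4][N-:5]C` and `FC(F)[C:7]#[CH:1]`. In the nitrile imine, C2 carries an ethyl group and is triply bonded to N4, which bears the formal positive charge; N4 is bonded to N5, which bears the formal negative charge and a methyl group. In the alkyne, C7 and C1 share a triple bond, C7 carries the difluoromethyl group and C1 carries a hydrogen. The drawn product is `CC[c:2]1[n:4][n:5](C)[cH:1][c:7]1C(F)F`, a five-membered ring that runs C2, N4, N5, C1, C7 and back to C2, with the ethyl group on C2, the methyl group on N5 and the difluoromethyl group on C7.

The step drawn here, read from left to right, is a 1,3-dipolar cycloaddition of a nitrile imine to an alkyne.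

Two bonds form, C2-C7 and N5-C1, and each of them joins one molecule to the other. C2-N4 and C7-C1 are triple bonds as drawn, and both stand in the ring of the product, as does N4-N5. Every atom of the two molecules is found again in the product.

For all that comes, the level is B3LYP-D3(BJ)/def2-SVP in the gas phase, the energies are given in electronic energy and a barrier is counted from the complex of the two partners, unless something else is named. Along with that, bond orders are Wiberg bond orders in the IAO basis.

Where does the transition state lie? 21% of the stretch of the path in which the bonds change lies before the transition state.

The atoms to watch are the two pairs that the new bonds join, C2 with C7 and N5 with C1. 21% of the way along the stretch of the path in which the bonds change, the electronic energy at B3LYP-D3(BJ)/def2-SVP in the gas phase lies 5.9 kcal/mol above the complex of the two partners; C2-C7 measures 2.44 Å (bond order 0.18), N5-C1 measures 2.36 Å (0.20).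

How high does the transition state stand? Its height comes out as a 5.9 kcal/mol barrier above the complex of the two partners, in electronic energy at B3LYP-D3(BJ)/def2-SVP in the gas phase. Beside it stands a 7.3 kcal/mol barrier above the complex of the two partners, in electronic energy at ωB97M-V/def2-TZVP//B3LYP-D3(BJ)/def2-SVP in the gas phase.

How far have the two forming bonds come at the transition state? Early or late is judged here by the bond orders: on average the two forming bonds have come 14% of their way at the transition state (early under 40%, late over 60%), which makes it early; the place on the way, in per cent of the stretch, is a second measure.

Do C2-C7 and N5-C1 change together or one after the other? Along the path N5-C1 and C2-C7 change together. The path has a single stage.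

And where on the path does each of the two forming bonds stand half changed? C2-C7 is half changed at 51% of the stretch of the path in which the bonds change, and N5-C1 is half changed at 51% of that stretch.

The next place to look is again at the pairs C2 with C7 and N5 with C1, the two links that close the ring. 73% of the way along the stretch of the path in which the bonds change, the electronic energy at B3LYP-D3(BJ)/def2-SVP in the gas phase lies 53.7 kcal/mol below the complex of the two partners; C2-C7 measures 1.73 Å (bond order 0.97), N5-C1 measures 1.63 Å (0.99).

From the point at 73% of that stretch the energy has 57.3 kcal/mol yet to fall to the minimum at the product end of the path. The calculation gives a reaction energy that comes to -111.0 kcal/mol between the minima at the two ends of the path, in electronic energy at B3LYP-D3(BJ)/def2-SVP in the gas phase.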